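The bonds to be made and broken are those that differ between the two sides of `C[C@@H:7]([CH2:1]C#N)[N+:3](C)(C)[O-:8]>>C/[CH:7]=[CH:1]\C#N.C[N:3](C)[OH:8]`. As drawn, from left to right, this step is a Cope elimination. The single reactant, `C[C@@H:7]([CH2:1]C#N)[N+:3](C)(C)[O-:8]`, is an amine oxide. N3 carries a formal positive charge and is bonded to four neighbours: two methyl groups, O8 and C7. O8 is bonded to N3 alone and carries a formal negative charge, so the molecule is neutral overall. C7 is the one stereocentre drawn; it bears a methyl group, a hydrogen atom, N3 and C1. C1 is a methylene carbon between C7 and the cyano group, and one of its two hydrogen atoms is named H1. The atoms O8, N3, C7, C1 and H1 thus form a connected chain, with the oxygen at one end and the hydrogen at the other. Within that chain, H1-C1 breaks and H1-O8 forms, which moves H1 from carbon to oxygen. C7-N3 breaks in the same step, and C1-C7 rises to a double bond. The nitrogen-oxygen bond stays in place, and the cyano group and the two methyl groups on N3 keep their bonds. One molecule gives two. One product, `C/[CH:7]=[CH:1]\C#N`, is an alkene with its new double bond between C7 and C1: C7 now bears the methyl group and one hydrogen, C1 the cyano group and one hydrogen, and the methyl and cyano groups are drawn cis. The other, `C[N:3](C)[OH:8]`, is a neutral hydroxylamine in which O8 now bears the former H1. Barriers from the reactant at its lowest located minimum, in electronic energy, in the gas phase, on geometries optimised at B3LYP-D3(BJ)/def2-SVP. +0.3 kcal/mol: by so much this step's barrier moves from M06-2X/def2-TZVP, 16.0 kcal/mol, to ωB97M-V/def2-TZVP, 16.3 kcal/mol. The 58 steps of its class computed alike show -0.7 kcal/mol in the median for that change, eight of ten between -1.0 kcal/mol and 0.0 kcal/mol: this step lies over the upper end of that span. The barrier at M06-2X/def2-TZVP with the class's median added came within 0.7 kcal/mol of the barrier at ωB97M-V/def2-TZVP in eight of ten or more of these steps: allow for as much on a next step of the class. On this step itself 16.0 kcal/mol with the median added gives 15.3 kcal/mol, 1.0 kcal/mol from the 16.3 kcal/mol at ωB97M-V/def2-TZVP: outside that allowance; with nothing added the two barriers lie 0.3 kcal/mol apart; this step is itself among the 58 steps counted.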